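Student: If a paper quotes a barrier for this fragmentation, how does that number depend on the level it was taken at?

Let us begin with the molecule, `O=[C:3](O)[C@@H:2](O)[C@H:1](O)[O:9]O`. C1 carries a hydroxyl group, a hydrogen and the hydroperoxy group, whose inner oxygen is O9. Its neighbour C2 carries a hydroxyl group of its own and the carboxylic acid group, whose carbon is C3. The chain C3, C2, C1, O9 is therefore continuous, and its two ends are the acid carbon and the peroxide oxygen.

Now look at the products, `O/[CH:1]=[CH:2]/O` and `O=[C:3](O)[O:9]O`. In the second of them O9 is attached to C3, so C3-O9 forms. C2-C3 breaks and C1-O9 breaks, which frees the two-carbon unit, and C1-C2 rises to a double bond in the enediol. Written as a whole, the step is `O=[C:3](O)[C@@H:2](O)[C@H:1](O)[O:9]O>>O/[CH:1]=[CH:2]/O.O=[C:3](O)[O:9]O`. At the saddle point the reacting atoms C1, C2, C3 and O9 form a ring of four atoms.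

The saddle point and the minima on both sides of it were optimised at B3LYP-D3(BJ)/def2-SVP in the gas phase. Every other level named below is a single point on those same structures. Two things are open. What does going from the geometry's own level to each of the other three do to the barrier? And how high is the barrier in each case?

Before any energy, the convention: what follows is electronic energy at B3LYP-D3(BJ)/def2-SVP in the gas phase wherever nothing else is named, with each barrier counted from the minimum at the reactant end of the path.

I take the levels by name, starting with the one that keeps the basis set. For that one, going from B3LYP-D3(BJ)/def2-SVP to B3LYP/def2-SVP//B3LYP-D3(BJ)/def2-SVP, in electronic energy in the gas phase, moves the barrier, counted from the minimum at the reactant end of the path, by 0.1 kcal/mol, which counts as about the same. Next come the two levels with the other basis set. With the former, going from B3LYP-D3(BJ)/def2-SVP to M06-2X/def2-TZVP//B3LYP-D3(BJ)/def2-SVP, in electronic energy in the gas phase, raises the barrier, counted from the minimum at the reactant end of the path, by 2.8 kcal/mol. With the latter, going from B3LYP-D3(BJ)/def2-SVP to ωB97M-V/def2-TZVP//B3LYP-D3(BJ)/def2-SVP, in electronic energy in the gas phase, raises the barrier, counted from the minimum at the reactant end of the path, by 1.1 kcal/mol.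

Now the barriers themselves, in the same order. For the four-membered saddle point, the barrier in electronic energy above the minimum at the reactant end of the path in the gas phase, always with the saddle point and the minima on both sides as optimised at B3LYP-D3(BJ)/def2-SVP, comes to 52.2 kcal/mol at B3LYP-D3(BJ)/def2-SVP, 52.4 kcal/mol at B3LYP/def2-SVP, 55.1 kcal/mol at M06-2X/def2-TZVP and 53.3 kcal/mol at ωB97M-V/def2-TZVP.

You may also ask where the product end of the path lies. The geometry's own level yields a reaction energy in electronic energy between the minima at the two ends of the path at B3LYP-D3(BJ)/def2-SVP in the gas phase that comes to 12.6 kcal/mol. The single point in the same basis set has a reaction energy in electronic energy between the minima at the two ends of the path at B3LYP/def2-SVP//B3LYP-D3(BJ)/def2-SVP in the gas phase that comes to 10.9 kcal/mol. After that stands a reaction energy in electronic energy between the minima at the two ends of the path at M06-2X/def2-TZVP//B3LYP-D3(BJ)/def2-SVP in the gas phase that comes to 14.8 kcal/mol. The remaining level comes with a reaction energy in electronic energy between the minima at the two ends of the path at ωB97M-V/def2-TZVP//B3LYP-D3(BJ)/def2-SVP in the gas phase that comes to 15.2 kcal/mol.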